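Notes to self on one step, forecast first, calculation second. The forecaster could see the structures, the bonds that change, the level, the medium and what was being asked, and it could see no number from the calculation. Drawn out, the step is `Clc1ccccc1[N:8]=[N+:2]=[N-:9].N#C[C:7]#[C:6]C#N>>N#C[c:7]1[n:8](-c2ccccc2Cl)[n:2][n:9][c:6]1C#N`. The step drawn here, read from left to right, is a 1,3-dipolar cycloaddition of an azide to an alkyne. Partner A is `[N-:9]=[N+:2]=[N:8]c1ccccc1Cl`, which bears N2, N8 and N9, and partner B is `N#C[C:7]#[C:6]C#N`, which bears C6 and C7.

Start with partner A. Its azide chain runs N8, N2, N9, with N8 attached to the aryl ring, and a chlorine stands on the ring carbon next to that attachment point. Partner B is short: a triple bond between C7 and C6, with a cyano group on each of these carbons. Read from either end, that molecule looks the same. Two bonds form, N8-C7 and N9-C6. The product has a five-membered ring holding three nitrogens and two carbons, each of those carbons still bearing its cyano group.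

From this drawing the forecaster reasoned that the symmetric alkyne would give two forming bonds of nearly equal length. It also argued that the azide would be polarized, with N8 carrying the larger donor coefficient and N9 more of the acceptor character. The forecaster concluded that the donor end should lead, with N8-C7 somewhat shorter than N9-C6. It reasoned that closing the ring and turning pi bonds into sigma bonds should release a lot of energy. The forecaster inferred that the transition state should come early on the path, with the ring still far from closed.

The forecaster argued that the substituents should decide the height of the barrier. It reasoned that two cyano groups would pull electron density out of the triple bond and lower its empty orbital. The filled orbital of the azide should then interact strongly with it. The forecaster judged that the aryl group with its chlorine would make the azide a slightly weaker donor. On balance the forecaster expected a barrier well below that of an alkyne with no such groups.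

Now the calculation, geometry first. The optimised structure has N8-C7 measuring 2.11 Å at the transition state. The forecast of 2.20 Å for N8-C7 was 0.09 Å too long, which counts as a hit. The other forming bond comes next, with N9-C6 measuring 2.17 Å. The forecast of 2.29 Å for N9-C6 was 0.12 Å too long, which counts as a hit. For scale, the finished ring has N8-C7 measuring 1.37 Å at the product end of the path and N9-C6 measuring 1.37 Å.

Next, the bonding itself: the bond orders are of Wiberg's kind, in the IAO basis and the charges are IAO charges, at B3LYP-D3(BJ)/def2-SVP. The forming bonds show a bond order of 0.29 for N8-C7 at the transition state and a bond order of 0.29 for N9-C6. Two further bonds show a bond order of 2.16 for N2-N9 and a bond order of 2.22 for C7-C6. The path runs in one stage, and along the path N8-C7 and N9-C6 change together. Counting progress, N8-C7 has made 24% of its change in bond order at the transition state, and N9-C6 has made 22% of its change in bond order. The blind forecast that the transition state would be early holds: the saddle point is early.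

Between the partners, partner A has given up 0.16 e of charge at the transition state, and partner B has taken up 0.16 e of charge at the transition state. Among the frontier orbitals, the gap from the HOMO of partner A to the LUMO of partner B at B3LYP-D3(BJ)/def2-SVP, 3.1 eV, is smaller than the gap from the HOMO of partner B to the LUMO of partner A at B3LYP-D3(BJ)/def2-SVP, 7.8 eV.

That leaves the energy, and the question of how high the climb is. A convention before any energy: unless the sentence names something else, read every energy as electronic energy at ωB97M-V/def2-TZVP on geometries from B3LYP-D3(BJ)/def2-SVP in the gas phase and every barrier as measured from the separated molecules. The split into distortion and interaction comes first: the 16.3 kcal/mol of electronic energy to distort partner A, the 12.4 kcal/mol of electronic energy to distort partner B and the electronic interaction energy of -18.0 kcal/mol between them add up to the barrier of 10.7 kcal/mol in electronic energy above the separated molecules at B3LYP-D3(BJ)/def2-SVP in the gas phase. Partner by partner, the electronic distortion energy of partner B at B3LYP-D3(BJ)/def2-SVP in the gas phase, 12.4 kcal/mol, is smaller than that of partner A, 16.3 kcal/mol. The height to note for this step is a 13.7 kcal/mol barrier at ωB97M-V/def2-TZVP//B3LYP-D3(BJ)/def2-SVP in the gas phase, in electronic energy, above the separated molecules. The blind forecast of 13.0 kcal/mol for the barrier in electronic energy above the separated molecules at ωB97M-V/def2-TZVP//B3LYP-D3(BJ)/def2-SVP in the gas phase was 0.7 kcal/mol too low, which counts as a hit.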